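In the labelled reaction `COC(=O)[C:8](=[CH2:6])/[CH:7]=[CH:2]/COC/[CH:4]=[CH:1]/Cl>>COC(=O)[C:8]1=[CH:7][C@H:2]2COC[C@@H:4]2[C@@H:1](Cl)[CH2:6]1`, the ester group sits on C8, the chlorine sits on C1, and a tether of two methylene carbons around an ether oxygen joins C2 to C4. The step drawn here, read from left to right, is an intramolecular Diels-Alder reaction. Two bonds form, C6-C1 and C2-C4. C8-C7 rises to a double bond. C6-C8 drops to a single bond, C7-C2 drops to a single bond, and C1-C4 drops to a single bond. The drawn product has a ring of six carbons fused to a five-membered ring that holds the ether oxygen.

The forecaster reasoned that the ester group would withdraw electron density from the diene and that the chlorine would offer little activation. It reasoned that the tether would hold the two partners close and pay much of the entropic price in advance. The forecaster expected the short tether to twist the diene slightly out of planarity. The forecaster concluded that the barrier would be that of an unactivated intramolecular case. The forecaster reasoned that trading two pi bonds for two sigma bonds would release much energy. It expected tension in the new five-membered ring and lost conjugation between diene and ester to leave a release smaller than in an open intermolecular case, but it was mistaken about the ester, which stays conjugated in the product with the new C8-C7 double bond.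

For the energies below, barriers are counted from the reactant at its lowest located minimum; unless something else is named they are given in electronic energy, in the gas phase, at ωB97M-V/def2-TZVP//B3LYP-D3(BJ)/def2-SVP. The calculation places the saddle point at a barrier of 27.5 kcal/mol in electronic energy above the reactant at its lowest located minimum at ωB97M-V/def2-TZVP//B3LYP-D3(BJ)/def2-SVP in the gas phase. On the climb itself: the blind forecast of 27.0 kcal/mol for the barrier in electronic energy above the reactant at its lowest located minimum at ωB97M-V/def2-TZVP//B3LYP-D3(BJ)/def2-SVP in the gas phase lies 0.5 kcal/mol under the calculated value and counts as a hit.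

Zero-point energy is the vibrational energy that a molecule keeps even in its lowest vibrational state. Counted with that term, the step has a barrier of 27.6 kcal/mol in electronic energy with zero-point energy above the reactant at its lowest located minimum at ωB97M-V/def2-TZVP//B3LYP-D3(BJ)/def2-SVP in the gas phase. Next on the ladder comes enthalpy, with a barrier of 26.6 kcal/mol in enthalpy above the reactant at its lowest located minimum at ωB97M-V/def2-TZVP//B3LYP-D3(BJ)/def2-SVP in the gas phase. The harmonic treatment of free energy brings a barrier of 29.8 kcal/mol in free energy (harmonic, 1 atm) above the reactant at its lowest located minimum at ωB97M-V/def2-TZVP//B3LYP-D3(BJ)/def2-SVP in the gas phase. Treating the low modes after Grimme yields a barrier of 29.1 kcal/mol in free energy (low modes after Grimme, 1 atm) above the reactant at its lowest located minimum at ωB97M-V/def2-TZVP//B3LYP-D3(BJ)/def2-SVP in the gas phase. A change of standard state gives a barrier of 29.8 kcal/mol in free energy (harmonic, 1 M) above the reactant at its lowest located minimum at ωB97M-V/def2-TZVP//B3LYP-D3(BJ)/def2-SVP in the gas phase, and for the Grimme treatment a barrier of 29.1 kcal/mol in free energy (low modes after Grimme, 1 M) above the reactant at its lowest located minimum at ωB97M-V/def2-TZVP//B3LYP-D3(BJ)/def2-SVP in the gas phase.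

The count can also begin at another point, and there the step has a barrier of 27.5 kcal/mol in electronic energy above the minimum at the reactant end of the path at ωB97M-V/def2-TZVP//B3LYP-D3(BJ)/def2-SVP in the gas phase.

The step ends with a reaction energy in electronic energy between the minima at the two ends of the path at ωB97M-V/def2-TZVP//B3LYP-D3(BJ)/def2-SVP in the gas phase that comes to -40.2 kcal/mol. The calculation also reports a reaction energy in electronic energy between the minima at the two ends of the path at B3LYP-D3(BJ)/def2-SVP in the gas phase that comes to -37.2 kcal/mol. It reports as well a reaction energy in electronic energy between the separate, relaxed molecules of the two sides at ωB97M-V/def2-TZVP//B3LYP-D3(BJ)/def2-SVP in the gas phase that comes to -40.2 kcal/mol. The blind forecast of -32.0 kcal/mol for the reaction energy in electronic energy between the separate, relaxed molecules of the two sides at ωB97M-V/def2-TZVP//B3LYP-D3(BJ)/def2-SVP in the gas phase lies 8.2 kcal/mol over the calculated value.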